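How high is the barrier for `c1ccc([N+:2](=[CH2:3])[O-:8])cc1.CC(=O)[C:5]#[CH:6]>>CC(=O)[C:5]1=[CH:6][CH2:3][N:2](c2ccccc2)[O:8]1`, and what does its transition state look like?

The forecaster mistook C3 for the nucleophilic end, which in a nitrone is the oxygen, and thought that C6 would be the electrophilic end of the alkyne. The step drawn here, read from left to right, is a 1,3-dipolar cycloaddition of a nitrone to an alkyne. Partner A is `[CH2:3]=[N+:2]([O-:8])c1ccccc1`, which bears N2, C3 and O8, and partner B is `[CH:6]#[C:5]C(C)=O`, which bears C5 and C6.

Now read the drawing with me, atom by atom. The phenyl ring sits on N2, and the acetyl group sits on C5. C6 carries the hydrogen at the other end of the triple bond. C3 is the methylene end of the nitrone, and O8 is its oxygen end. C3-C6 forms and O8-C5 forms, while C3-N2 drops to a single bond. The drawn product has a five-membered ring, with a double bond between C5 and C6.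

With those structures in view, how high should the barrier be? The forecaster reasoned that the acetyl group would pull electron density away from C6. That pull should lower the barrier relative to an unactivated alkyne. The forecaster reasoned that the linear alkyne would have to bend at the transition state. It thought that nitrone additions to alkynes would be somewhat slower than those to alkenes because of that bending.

And the lengths of the new bonds? The forecaster expected the main orbital interaction to run from the highest occupied orbital of the nitrone to the lowest empty orbital of the alkyne. It pictured the largest coefficients of those orbitals on C3 and C6, mistakenly in the case of C3, since a nitrone's highest occupied orbital is largest on the oxygen. On the forecaster's picture, that interaction should pull C3-C6 ahead of O8-C5. The oxygen would also have to close onto the more substituted carbon, so O8-C5 should stay the longer contact.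

Finally, where on the path should the transition state lie? Both contacts were expected to stay well above bonded values, and the alkyne should have bent only partway. The forecaster concluded that the transition state would be early. It reasoned that a strongly exothermic closure would go with that.

Now let the calculation speak. A word on the energies that come next: unless something else is named, barriers are counted from the separated molecules and given in electronic energy, in the gas phase, at M06-2X/def2-TZVP//B3LYP-D3(BJ)/def2-SVP. For the climb itself, the calculation arrives at a 5.2 kcal/mol barrier above the separated molecules, in electronic energy at M06-2X/def2-TZVP//B3LYP-D3(BJ)/def2-SVP in the gas phase. The blind forecast of 15.0 kcal/mol for the barrier in electronic energy above the separated molecules at M06-2X/def2-TZVP//B3LYP-D3(BJ)/def2-SVP in the gas phase was 9.8 kcal/mol too high. The whole step comes out with a reaction energy of -55.1 kcal/mol between the separate, relaxed molecules of the two sides, in electronic energy at M06-2X/def2-TZVP//B3LYP-D3(BJ)/def2-SVP in the gas phase.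

What does it cost to bring each molecule into its transition-state shape? Partner A comes with an electronic distortion energy of partner A of 9.6 kcal/mol at B3LYP-D3(BJ)/def2-SVP in the gas phase. Partner B comes with an electronic distortion energy of partner B of 7.5 kcal/mol at B3LYP-D3(BJ)/def2-SVP in the gas phase. Against these costs stands an electronic interaction energy of -19.5 kcal/mol between the two distorted partners at the transition state at B3LYP-D3(BJ)/def2-SVP in the gas phase.

Let us look at the geometry next. The saddle point on this path has a single imaginary frequency of 366i cm-1. At the new carbon-carbon contact, the optimised structure has C3-C6 measuring 2.09 Å at the transition state; the forecast of 2.20 Å for C3-C6 was 0.11 Å too long, which counts as a hit. The finished ring has C3-C6 measuring 1.50 Å at the product end of the path. The carbon-oxygen contact shows O8-C5 measuring 2.35 Å at the transition state; the forecast of 2.60 Å for O8-C5 was 0.25 Å too long. In the finished ring this bond has O8-C5 measuring 1.36 Å at the product end of the path.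

Two further quantities help us here, and the charges are IAO charges and the bond orders are of Wiberg's kind, in the IAO basis, at B3LYP-D3(BJ)/def2-SVP. The new bonds show C3-C6 with a bond order of 0.40 at the transition state and O8-C5 with a bond order of 0.20. Among the bonds already present in the two molecules, the computed structure has C3-N2 with a bond order of 1.34, C6-C5 with a bond order of 2.47 and N2-O8 with a bond order of 1.28.

What about charge? Between the two molecules, partner A has given up 0.10 e of charge at the transition state, and partner B has taken up 0.10 e of charge at the transition state. The nitrone's carbon shows a charge of -0.25 e on C3 at the reactant end of the path and a charge of -0.19 e on C3 at the transition state. Its oxygen shows a charge of -0.50 e on O8 at the reactant end of the path and a charge of -0.42 e on O8 at the transition state. On the alkyne, one carbon shows a charge of -0.19 e on C6 at the reactant end of the path and a charge of -0.21 e on C6 at the transition state. The other shows a charge of -0.06 e on C5 at the reactant end of the path and a charge of -0.04 e on C5 at the transition state.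

How far have the new bonds come? C3-C6 has covered 37% of the way to its product bond order, and O8-C5 has covered 18% of the way to its product bond order. On average the two forming bonds stand at 28% of their change in bond order. The motion across the saddle point tells its part of the story: C3-C6 makes up 86% of the stretching of the two forming bonds in the imaginary mode, and O8-C5 makes up 14% of the stretching of the two forming bonds in the imaginary mode. As for the sequence, along the path O8-C5 lags behind C3-C6. Along the path the bonds change in one stage.

That leaves the position of the transition state on the path: the blind forecast that the transition state would be early holds: the transition state is early.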